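`c1ccc([C:8]2=[C:6](c3ncco3)[CH2:3][C:4](=[O:2])[CH2:7]2)cc1`

C7-C4 and C3-C4 are the bonds that have to be broken, and no bond has to be made between atoms that were unbonded, as the labels of the reaction as drawn show: `c1ccc([C:8]2=[C:6](c3ncco3)[CH2:3][C:4](=[O:2])[CH2:7]2)cc1>>[O+:2]#[C-:4].c1ccc([C:8](=[CH2:7])[C:6](c2ncco2)=[CH2:3])cc1`. The step drawn here, read from left to right, is a cheletropic loss of carbon monoxide from a cyclic ketone to a diene. The reactant, `[O:2]=[C:4]1[CH2:7][C:8](c2ccccc2)=[C:6](c2ncco2)[CH2:3]1`, is a five-membered carbon ring that holds the carbonyl carbon C4, the methylene carbons C3 and C7, both bonded to C4, and the alkene carbons C6 and C8, joined by the double bond of the ring. O2 stands outside the ring as the carbonyl oxygen on C4. C3 is bonded to C6 and C7 to C8, so C4 is linked to the alkene through the two methylene carbons. Each alkene carbon carries a ring as its substituent: C8 bears a phenyl group, and C6 bears an oxazole ring, attached through the carbon that stands between the nitrogen and the oxygen of that ring. C3 and C7 carry two hydrogens each and no other group. C4 bears nothing beyond O2 and the two methylene carbons. In the same step C7-C4 breaks and C3-C4 breaks, and no new bond forms between atoms that were unbonded. C4 and O2 leave as carbon monoxide, `[C-:4]#[O+:2]`; the carbon-oxygen bond is drawn double in the ketone and triple in the small product. The four remaining carbons of the ring open into a chain, the diene `[CH2:7]=[C:8]([C:6](=[CH2:3])c1ncco1)c1ccccc1`: C7-C8 rises to a double bond, C6-C3 rises to a double bond, and C8-C6 drops to a single bond. In that chain C3 and C7 are the methylene ends, while C6 and C8 are the inner carbons, with the oxazole ring on C6 and the phenyl group on C8. No bond within the phenyl group or the oxazole ring changes as drawn. One molecule enters the step, and two leave it: carbon monoxide and the diene. A bond's progress is the share made of its change in Wiberg bond order from end to end of the path; the energies, electronic, in the gas phase, at B3LYP-D3(BJ)/def2-SVP, count from the minimum at the reactant end of the path. 56.8 kcal/mol is the barrier, +30.5 kcal/mol the reaction energy. The saddle point in numbers: C7-C4 2.18 Å (bond order 0.36) and C3-C4 2.09 Å (bond order 0.43). On the mean the two breaking bonds have come 59% of their way at the saddle point; the 333 steps of its class computed alike show a median of 58%, eight of ten between 56% and 60%: this step lies at the upper edge of that span, within a point of its end. These steps split at their median reaction energy, +28.4 kcal/mol: the less uphill half has its saddle points at a median of 57%, the other half at 58%: within a point of each other: in this class the two halves do not part; this step is of the more uphill half. Three classes computed alike, in the order of their median reaction energies, each with that median and with the median of how far the bonds have come at its saddle points: a 1,3-dipolar cycloaddition of a nitrile sulfide to an alkyne, 205 steps: -75.4 kcal/mol, 18%; a transfer of two hydrogens from an amine borane to a carbonyl group, 97 steps: -15.3 kcal/mol, 38%; this step's class, 333 steps: +28.4 kcal/mol, 58%. In this step's class the bonds have come within 2 points of the class's median in eight of ten or more of the steps: so much to allow for on a next step of the class. With the geometries unchanged, a better level, ωB97M-V/def2-TZVP, gives this step a reaction energy of +24.8 kcal/mol. At ωB97M-V/def2-TZVP the median reaction energy for this step's class would be about +24 kcal/mol in place of +28.4 kcal/mol. At ωB97M-V/def2-TZVP the median reaction energy for the 1,3-dipolar cycloaddition of a nitrile sulfide to an alkyne would be about -83 kcal/mol in place of -75.4 kcal/mol.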